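Two bonds are drawn as changing in `N#Cc1ccc(/[C:2]([CH:5]=[CH2:11])=[CH:10]/[CH:1]=[CH:8]\[CH3:9])cc1>>N#Cc1ccc([C:2](=[CH:5]/[CH3:11])/[CH:10]=[CH:1]\[CH:8]=[CH2:9])cc1`: H9-C11 forms and H9-C9 breaks. Hydrogen H9 starts on the methyl carbon C9 and has to arrive at the terminal methylene carbon C11, which then becomes a methyl group. Between those two ends the drawn double bonds change places: C9-C8, C1-C10 and C2-C5 rise to double bonds, while C8-C1, C10-C2 and C5-C11 drop to single bonds. The ring bearing the cyano group stays on C2.

As drawn, from left to right, this step is a [1,7]-sigmatropic hydrogen shift.

What does a quoted barrier for this shift actually stand for? Which kind of energy is meant, counted from which zero, at which level, in which medium? Is the number a property of the saddle point alone, or of the way it is counted? And does the figure stay put when one of these choices is changed? Nothing in the drawing settles these, and each has to be pinned down before a figure means anything.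

Here the convention is plain: unless something else is named, an energy here is an electronic energy at ωB97M-V/def2-TZVP on geometries from B3LYP-D3(BJ)/def2-SVP in the gas phase, and a barrier is counted from the reactant at its lowest located minimum. The climb to the saddle point comes out as a 27.7 kcal/mol barrier in electronic energy above the reactant at its lowest located minimum at ωB97M-V/def2-TZVP//B3LYP-D3(BJ)/def2-SVP in the gas phase.

How much of that figure belongs to the method? The test is to hold the structures still and vary the energy evaluation alone. Keeping the structures of the saddle point and of the minima on both sides as B3LYP-D3(BJ)/def2-SVP gave them, the barrier in electronic energy above the reactant at its lowest located minimum in the gas phase is 21.7 kcal/mol at B3LYP-D3(BJ)/def2-SVP, 25.1 kcal/mol at M06-2X/6-31G(d), 26.2 kcal/mol at M06-2X/def2-TZVP, 20.1 kcal/mol at PBE0-D3(BJ)/def2-SVP and 27.7 kcal/mol at ωB97M-V/def2-TZVP. A sceptic wants each shift against the level that supplied the geometries, taken one at a time. Set against B3LYP-D3(BJ)/def2-SVP, M06-2X/6-31G(d)//B3LYP-D3(BJ)/def2-SVP raises the barrier, counted from the reactant at its lowest located minimum, by 3.4 kcal/mol, both in electronic energy in the gas phase. Next, set against B3LYP-D3(BJ)/def2-SVP, M06-2X/def2-TZVP//B3LYP-D3(BJ)/def2-SVP raises the barrier, counted from the reactant at its lowest located minimum, by 4.4 kcal/mol, both in electronic energy in the gas phase. Finally, set against B3LYP-D3(BJ)/def2-SVP, PBE0-D3(BJ)/def2-SVP//B3LYP-D3(BJ)/def2-SVP lowers the barrier, counted from the reactant at its lowest located minimum, by 1.7 kcal/mol, both in electronic energy in the gas phase.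

What of the surroundings? Four continuum treatments put the question. Going from the gas phase to a conductor-like polarizable continuum model of acetonitrile at B3LYP-D3(BJ)/def2-SVP, in electronic energy, moves the barrier, counted from the reactant at its lowest located minimum, by 0.4 kcal/mol, which counts as about the same; going from the gas phase to the SMD (solvation model based on density) continuum model of acetonitrile at B3LYP-D3(BJ)/def2-SVP, in electronic energy, moves the barrier, counted from the reactant at its lowest located minimum, by 0.2 kcal/mol, which counts as about the same. Going from the gas phase to a conductor-like polarizable continuum model of toluene at B3LYP-D3(BJ)/def2-SVP, in electronic energy, moves the barrier, counted from the reactant at its lowest located minimum, by 0.2 kcal/mol, which counts as about the same; going from the gas phase to the SMD (solvation model based on density) continuum model of toluene at B3LYP-D3(BJ)/def2-SVP, in electronic energy, moves the barrier, counted from the reactant at its lowest located minimum, by 0.0 kcal/mol, which counts as about the same.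

One question is left: where does the step lead, and how do its two ends compare?

The step shows a reaction energy of -0.1 kcal/mol in electronic energy between the minima at the two ends of the path at ωB97M-V/def2-TZVP//B3LYP-D3(BJ)/def2-SVP in the gas phase. The calculation also finds a reaction energy of -0.4 kcal/mol in electronic energy between the minima at the two ends of the path at B3LYP-D3(BJ)/def2-SVP in the gas phase.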